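Here is the step I have to work through: `C[C:1]#[N+:3][CH2-:9].C[C:7](C)=[CH:8]C(F)(F)F>>C[C:1]1=[N:3][CH2:9][C:7](C)(C)[C@@H:8]1C(F)(F)F`.

I start with the bonds that have to be made. C1-C8 is one and C9-C7 is the other. As drawn, no bond breaks.

As drawn, from left to right, this step is a 1,3-dipolar cycloaddition of a nitrile ylide to an alkene.

Now I read the two molecules one at a time. In `C[C:1]#[N+:3][CH2-:9]` the chain runs from a methyl group to C1, from C1 to N3 and from N3 to C9. C1 and N3 share a triple bond. N3 carries the plus charge. C9, a methylene end, carries the minus charge. So the two formal charges sit on neighbouring atoms.

In `C[C:7](C)=[CH:8]C(F)(F)F` C7 and C8 share the double bond. C7 bears two methyl groups. C8 bears one hydrogen and the trifluoromethyl group. The labels fix the pairing: C1 goes with C8, and C9 goes with C7.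

Next I read the drawn product, `C[C:1]1=[N:3][CH2:9][C:7](C)(C)[C@@H:8]1C(F)(F)F`. It carries no formal charge. Its ring has five members, four carbons and one nitrogen. C1 and N3 share a double bond there, and C8-C7 drops to a single bond. C1 keeps its methyl group. C7 keeps both of its methyl groups. C8 keeps its hydrogen and the trifluoromethyl group.

Both ends of the step are drawn now. What stays open is the path between them, and I take it one question at a time. I fix the terms ahead of any energy. The level is B3LYP-D3(BJ)/def2-SVP in the gas phase, the energies are given in electronic energy and a barrier is counted from the complex of the two partners, unless something else is named. By bond order is meant the Wiberg bond order in the IAO basis. The path runs in one stage.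

Where does the transition state lie? 37% of the stretch of the path in which the bonds change lies before the transition state.

How high is that transition state? The climb comes out as a 7.6 kcal/mol barrier at B3LYP-D3(BJ)/def2-SVP in the gas phase, in electronic energy, above the complex of the two partners. Beside it stands a 9.5 kcal/mol barrier at ωB97M-V/def2-TZVP//B3LYP-D3(BJ)/def2-SVP in the gas phase, in electronic energy, above the complex of the two partners.

How far have the two forming bonds come there? Early or late is judged here by the bond orders: on average the two forming bonds have come 22% of their way at the transition state (early under 40%, late over 60%), which makes it early; the place on the way, in per cent of the stretch, is a second measure.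

In the calculation I look at C1-C8 and C9-C7 next, and the point at 49% of the stretch of the path in which the bonds change has an electronic energy at B3LYP-D3(BJ)/def2-SVP in the gas phase of 5.7 kcal/mol above the complex of the two partners, with 2.33 Å for C1-C8 (bond order 0.34), 2.32 Å for C9-C7 (0.39).

Then I check C1-C8 and C9-C7 once more: the point at 97% of that stretch has an energy of -45.8 kcal/mol, with 1.76 Å for C1-C8 (bond order 0.87), 1.64 Å for C9-C7 (0.93).

From the point at 97% of that stretch the energy has 18.3 kcal/mol yet to fall to the minimum at the product end of the path. For the whole step the calculation gives a -64.1 kcal/mol reaction energy at B3LYP-D3(BJ)/def2-SVP in the gas phase, in electronic energy, between the minima at the two ends of the path. For steps of this kind the more reliable ωB97M-V/def2-TZVP puts the reaction energy about 8 kcal/mol lower than B3LYP-D3(BJ)/def2-SVP does, which would make it about -72 kcal/mol for this step.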